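`[CH:8]#[N+:7][O-:4].COc1ccc(C[C:3]#[CH:2])cc1>>COc1ccc(C[c:3]2[cH:8][n:7][o:4][cH:2]2)cc1`

`Br[C:8]#[N+:7][O-:4].COc1ccc(C[C:3]#[CH:2])cc1>>COc1ccc(C[c:3]2[c:8](Br)[n:7][o:4][cH:2]2)cc1`

Each of the two reactions drawn here, read from left to right, is a 1,3-dipolar cycloaddition of a nitrile oxide to an alkyne.

In both the hydrogen member and the bromo member the alkyne partner is the same molecule: a terminal alkyne whose internal carbon C3 carries a methylene group, and that methylene links it to a benzene ring with a methoxy group in the para position. C2 is the terminal alkyne carbon and bears a hydrogen atom. The benzene ring and the methoxy group hold none of the labelled atoms. The other partner in both is a nitrile oxide, a chain of three atoms: carbon C8, triply bonded to the positively charged nitrogen N7, which is singly bonded to the negatively charged oxygen O4. Two bonds form in both reactions: C8-C3 joins the carbon end of the nitrile oxide to the internal alkyne carbon, and O4-C2 joins its oxygen end to the terminal alkyne carbon. No bond is drawn as breaking: C8-N7 and C3-C2, triple in the reactants, stand in the product as bonds of the new ring. The one group that differs is the substituent on C8: a hydrogen atom in the hydrogen member, a bromine atom in the bromo member. It sits directly on a reacting atom, the carbon that gains the new bond C8-C3. The products are five-membered isoxazole rings, closed through C3, C8, N7, O4 and C2, with the para-methoxybenzyl group on C3 and a hydrogen atom on C2. C8 keeps its substituent in each product.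

The numbers compared are barriers at B3LYP-D3(BJ)/def2-SVP in the gas phase; for either member a barrier is the height above the separated molecules; two barriers that lie 1.0 kcal/mol or less apart count as too close to call; the geometries come from B3LYP-D3(BJ)/def2-SVP for both kinds of energy, the harmonic frequencies from the same level; to get the zero-point-corrected energy, the harmonic vibrations' zero-point energy is added to the electronic energy.

In electronic energy the calculation gives 11.3 kcal/mol for the hydrogen member and 6.5 kcal/mol for the bromo member: the bromo member has the lower barrier, by 4.8 kcal/mol.

In the zero-point-corrected energy, the hydrogen member has a barrier of 12.6 kcal/mol and the bromo member one of 7.0 kcal/mol; the gap is 5.6 kcal/mol, and the lower barrier is the bromo member's.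

Going from electronic energy to the zero-point-corrected energy, the barrier of the hydrogen member moves by +1.3 kcal/mol, that of the bromo member by +0.5 kcal/mol; taken as the bromo member's barrier less the hydrogen member's, the gap is -4.8 kcal/mol in electronic energy and -5.6 kcal/mol in the zero-point-corrected energy, a move of 0.8 kcal/mol.

Among 101 counted pairs that 82 reactions of the class form, a barrier's move has a median size of 0.6 kcal/mol, a gap's move one of 0.2 kcal/mol, and eight of ten gaps move by no more than 0.4 kcal/mol; of the 51 pairs whose gap is called in electronic energy, the order in the zero-point-corrected energy is the same in 49, the reverse in none and too close to call in 2; this pair is one of those counted.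

Should a further pair of this class come up, the estimate of the gap in the zero-point-corrected energy is the gap in electronic energy, to within 0.4 kcal/mol in eight cases of ten; the barriers themselves move at least twice as far: 0.6 kcal/mol in the median against 0.2 kcal/mol; the 0.4 kcal/mol comes from the spread of the gaps' moves and says nothing of the error of the harmonic treatment.

This pair's gap moves by 0.8 kcal/mol, beyond the allowance of 0.4 kcal/mol; and the order stands: the lower barrier is the bromo member's in electronic energy and in the zero-point-corrected energy.

How often such an estimate holds was counted on some computed cases of the class; for further cases it may hold less often.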